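Bonds first, and the drawing with its atom labels says which ones have to be made and broken: `O=[C:4]1[CH2:9][C@@:1](c2cccnc2)(C(F)(F)F)[O:2]1>>O=[C:4]=[O:2].FC(F)(F)[C:1](c1cccnc1)=[CH2:9]`. As drawn, from left to right, this step is a loss of carbon dioxide from a beta-lactone ([2+2] cycloreversion to an alkene).

Start on the left side. In `O=[C:4]1[CH2:9][C@@:1](c2cccnc2)(C(F)(F)F)[O:2]1` there is a four-membered ring, and going round it the atoms run C4, C9, C1, O2 and back to C4. C4 is a carbonyl carbon: it carries an oxygen outside the ring by a double bond, and within the ring it is tied to C9 on one side and to O2 on the other. C9 is a plain methylene carbon with two hydrogens and no other group. C1 is the carbon that carries the substituents. It has four different partners: O2, C9, a trifluoromethyl group and a pyridine ring. The pyridine ring is attached through a carbon that has one ring carbon between it and the ring nitrogen. C1 is a stereocentre as drawn.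

Now the changes. Two bonds break, C9-C4 and C1-O2, and these are opposite sides of the ring. No bond forms between atoms that were apart in the ring. The work on the other two sides is a change of bond order: C9-C1 rises to a double bond, and O2-C4 rises to a double bond. One molecule becomes two.

On the right side, C4 keeps its carbonyl oxygen and holds O2 as well, with a double bond to each, and that is carbon dioxide, `O=C=O`. C9 and C1 leave as the alkene `[CH2:9]=[C:1](c1cccnc1)C(F)(F)F`. C9 is now its methylene end, and C1 is the other alkene carbon, still bearing the trifluoromethyl group and the pyridine ring. With three partners drawn on it, C1 is a stereocentre no more. No bond to fluorine and no bond inside the pyridine ring changes anywhere in the step.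

At the saddle point of this step, how far have the two breaking bonds come?

Energies are electronic, at B3LYP-D3(BJ)/def2-SVP in the gas phase, counted from the minimum at the reactant end of the path; how far a bond has come means the share made of its change in Wiberg bond order between the path's two ends. This step's barrier is 38.2 kcal/mol and its reaction energy -15.4 kcal/mol. The saddle point has C9-C4 at 1.78 Å (bond order 0.56) and C1-O2 at 2.15 Å (bond order 0.19). There the two breaking bonds have come 60% of their way on the mean; in its class, 142 steps computed alike, the median is 59% and eight of ten lie between 57% and 60%: this step lies at the upper edge of that span, within a point of its end. Cut in two at their median reaction energy, -14.7 kcal/mol, these steps stand so: the more downhill half has its saddle points at a median of 59%, the other half at 59%: within a point of each other: in this class the two halves do not part; this step is of the more downhill half. Beside two other classes computed alike, from the most downhill on, each with its median reaction energy and the median of how far the bonds have come at its saddle points: a retro-Diels-Alder loss of dinitrogen from a 3,6-dihydropyridazine to a diene, 274 steps: -31.5 kcal/mol, 38%; this step's class, 142 steps: -14.7 kcal/mol, 59%; a 1,3-shift of a silyl group from nitrogen to oxygen, 46 steps: +9.2 kcal/mol, 51%. In 0 of every 100 steps of this step's class the bond that stands in C9-C4's place is further along at the saddle point than the one in C1-O2's, in 98 the other way round; in 2 the two are level or no call can be made; in this step C1-O2 is the further along. Within 2 points of the median of this step's class: there lie eight of ten or more of its steps, and so much a next step of the class has to allow for.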